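`COC[C:1]1=[CH:7][C:9](=O)[C@H:8]1[Si](C)(C)C`

C8 carries the trimethylsilyl group and one hydrogen. C9 is the carbonyl carbon bonded to it. C1 carries the methoxymethyl group, and C7 holds one hydrogen between C1 and C9. The reactant has a four-membered ring. I write the step down: `COC[C:1]1=[CH:7][C:9](=O)[C@H:8]1[Si](C)(C)C>>COC/[C:1]([CH:7]=[C:9]=O)=[CH:8]/[Si](C)(C)C`. The step drawn here, read from left to right, is an electrocyclic ring opening of a cyclobutenone to a vinylketene.

I follow the bonds one by one. C9-C8 breaks. C1-C8 rises to a double bond. C7-C1 drops to a single bond. C9-C7 rises to a double bond. C9 ends up as the ketene carbon with its oxygen.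

How high should this be, from the structures alone? The forecaster reasoned that the carbonyl on C9 would make the opening easier than in a plain cyclobutene. It expected the silyl group to rotate inward during the opening. It reasoned that the silicon-carbon antibonding orbitals would accept electron density from the breaking bond. That should bring the barrier below that of the parent cyclobutenone. The forecaster judged that the methoxymethyl group would be a spectator. The forecaster reasoned that opening the ring would nearly pay for trading a carbon-carbon sigma bond against a cumulated ketene. It expected the silyl group on the new vinyl unit to tip the balance slightly toward the open form. It concluded that the step should run slightly downhill.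

Now I need numbers. Barriers are counted from the reactant at its lowest located minimum; unless something else is named they are given in electronic energy, in the gas phase, at ωB97M-V/def2-TZVP//B3LYP-D3(BJ)/def2-SVP. The calculation gives a barrier of 23.2 kcal/mol in electronic energy above the reactant at its lowest located minimum at ωB97M-V/def2-TZVP//B3LYP-D3(BJ)/def2-SVP in the gas phase. The blind forecast of 24.0 kcal/mol for the barrier in electronic energy above the reactant at its lowest located minimum at ωB97M-V/def2-TZVP//B3LYP-D3(BJ)/def2-SVP in the gas phase came out 0.8 kcal/mol too high, which counts as a hit.

I keep the same saddle point and change the kind of energy. The first correction brings me to a barrier of 21.4 kcal/mol in electronic energy with zero-point energy above the reactant at its lowest located minimum at ωB97M-V/def2-TZVP//B3LYP-D3(BJ)/def2-SVP in the gas phase. Next stands a barrier of 21.5 kcal/mol in enthalpy above the reactant at its lowest located minimum at ωB97M-V/def2-TZVP//B3LYP-D3(BJ)/def2-SVP in the gas phase. Then I arrive at a barrier of 21.1 kcal/mol in free energy (harmonic, 1 atm) above the reactant at its lowest located minimum at ωB97M-V/def2-TZVP//B3LYP-D3(BJ)/def2-SVP in the gas phase. The treatment of low modes after Grimme places each vibration's entropy between that of a harmonic oscillator and that of a free rotor, closer to the rotor the softer the vibration, and it leaves zero-point energy and enthalpy harmonic. That treatment gives a barrier of 21.3 kcal/mol in free energy (low modes after Grimme, 1 atm) above the reactant at its lowest located minimum at ωB97M-V/def2-TZVP//B3LYP-D3(BJ)/def2-SVP in the gas phase. The other standard state brings a barrier of 21.1 kcal/mol in free energy (harmonic, 1 M) above the reactant at its lowest located minimum at ωB97M-V/def2-TZVP//B3LYP-D3(BJ)/def2-SVP in the gas phase. Both changes in one go give a barrier of 21.3 kcal/mol in free energy (low modes after Grimme, 1 M) above the reactant at its lowest located minimum at ωB97M-V/def2-TZVP//B3LYP-D3(BJ)/def2-SVP in the gas phase.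

I keep the geometries and change the level. The barrier in electronic energy above the reactant at its lowest located minimum in the gas phase, always with the saddle point and the minima on both sides as optimised at B3LYP-D3(BJ)/def2-SVP, comes to 21.7 kcal/mol at B3LYP-D3(BJ)/def2-SVP, 22.6 kcal/mol at B3LYP/6-31G(d), 25.3 kcal/mol at ωB97X-D/6-311+G(d,p), 24.4 kcal/mol at ωB97X-D/def2-TZVP and 23.2 kcal/mol at ωB97M-V/def2-TZVP. I take each against the level of the geometry, one at a time. Going from B3LYP-D3(BJ)/def2-SVP to B3LYP/6-31G(d)//B3LYP-D3(BJ)/def2-SVP, in electronic energy in the gas phase, moves the barrier, counted from the reactant at its lowest located minimum, by 0.9 kcal/mol, which counts as about the same. Next, going from B3LYP-D3(BJ)/def2-SVP to ωB97X-D/def2-TZVP//B3LYP-D3(BJ)/def2-SVP, in electronic energy in the gas phase, raises the barrier, counted from the reactant at its lowest located minimum, by 2.7 kcal/mol. Then, going from B3LYP-D3(BJ)/def2-SVP to ωB97X-D/6-311+G(d,p)//B3LYP-D3(BJ)/def2-SVP, in electronic energy in the gas phase, raises the barrier, counted from the reactant at its lowest located minimum, by 3.5 kcal/mol.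

Where does the step lead? I start with a 0.1 kcal/mol reaction energy in electronic energy between the minima at the two ends of the path at B3LYP-D3(BJ)/def2-SVP in the gas phase. Next I have a 1.2 kcal/mol reaction energy in electronic energy between the minima at the two ends of the path at ωB97M-V/def2-TZVP//B3LYP-D3(BJ)/def2-SVP in the gas phase. I finish with a -2.5 kcal/mol reaction energy in electronic energy between the separate, relaxed molecules of the two sides at ωB97M-V/def2-TZVP//B3LYP-D3(BJ)/def2-SVP in the gas phase. The blind forecast of -4.0 kcal/mol for the reaction energy in electronic energy between the separate, relaxed molecules of the two sides at ωB97M-V/def2-TZVP//B3LYP-D3(BJ)/def2-SVP in the gas phase came out 1.5 kcal/mol too low, which counts as a hit.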